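I read the reactant first: `C[CH:9]([CH:7]=[O:6])/[CH:3]=N\N`. C9 is the branch point. It bears a methyl group, a hydrogen, the aldehyde carbon C7 and the hydrazone carbon C3. C7 is double-bonded to O6. C3 is double-bonded to a nitrogen that bears an amino group.

Now the two products. One is `C/[CH:9]=[CH:7]/[O:6]/[CH:3]=N\N`, the other is `C/[CH:9]=[CH:7]\[O:6]/[CH:3]=N\N`. In both products C3 is bonded to O6. I write down the changes. C3-O6 forms. C3-C9 breaks. C7-C9 rises to a double bond. C7-O6 drops to a single bond. The reacting atoms C3, C9, C7 and O6 form a ring of four atoms at the transition state. That list is identical for both channels. The fork lies only in the drawn geometry of the new double bond between C9 and C7. Channel 2 gives the product with methyl and oxygen on opposite sides. Channel 1 gives the one with them on the same side.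

What would one expect from the structures alone? The forecaster reasoned that the four-membered ring and its electronic demand would be common to both channels. It reasoned that the nitrogen next to the migrating carbon would help both channels alike. The forecaster pictured the methyl group of channel 1 on the oxygen side, where it should find the tighter surroundings. In channel 2 the methyl group would stand next to a hydrogen only. The forecaster expected that channel 2 would have the lower barrier, and it thought that the margin would be of the size of an ordinary methyl placement on a developing alkene.

Now I need energies, and I fix the convention: what follows is electronic energy at B3LYP-D3/TZVP in the gas phase wherever nothing else is named, with each barrier counted from the reactant as the data set optimised it on its own. The energies are the RGD1 data set's own, at B3LYP-D3/TZVP; the set assigned each saddle point to its reaction with a trained classifier and reports no path followed from any of them at a DFT level; bond orders and charges are ours, at B3LYP-D3(BJ)/def2-SVP on the data set's geometries.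

On the two barriers: the blind forecast that channel 2 would have the lower barrier holds: the barrier in electronic energy at B3LYP-D3/TZVP in the gas phase (above the reactant as the data set optimised it on its own) on channel 2, 68.3 kcal/mol, is lower than that on channel 1, 75.8 kcal/mol. As the calculation gives it, the barrier in electronic energy at B3LYP-D3/TZVP in the gas phase (above the reactant as the data set optimised it on its own) of channel 2 lies 7.5 kcal/mol below that of channel 1. On the fork as a whole: channel 2 is favoured over channel 1, of the channels that the data set holds from this reactant. On the size of the gap: the blind forecast of 2.0 kcal/mol for the gap by which channel 2 would lie below the other, both barriers taken in electronic energy at B3LYP-D3/TZVP in the gas phase (above the reactant as the data set optimised it on its own), came out 5.5 kcal/mol too small.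

Do the products separate the channels? On the two reaction energies the calculation finds that the reaction energy in electronic energy at B3LYP-D3/TZVP in the gas phase (between the molecules of the two sides, each as the data set optimised it on its own) on channel 1, 12.0 kcal/mol, and that on channel 2, 12.8 kcal/mol, are about the same.

I turn to the saddle points themselves. One word on the measure: the bond orders are of Wiberg's kind, in the IAO basis, at B3LYP-D3(BJ)/def2-SVP on the data set's geometries. On where the saddle points stand: the transition state is central in both channels. On the average the calculation finds that the mean share of their change in bond order that the two forming and breaking bonds have made at the transition state of channel 1, 54%, and that at the transition state of channel 2, 52%, are about the same.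

I take the bonds one at a time. For the forming bond, the share of its change in bond order that C3-O6 has made at the transition state of channel 2, 45%, is larger than that at the transition state of channel 1, 36%. For the breaking bond, the share of its change in bond order that C3-C9 has made at the transition state of channel 2, 59%, is smaller than that at the transition state of channel 1, 71%. Within channel 1, C3-C9 is further along than C3-O6 at the transition state of channel 1. On how evenly the two bonds share the change: the synchronicity at the transition state of channel 2, 0.86, is larger than that at the transition state of channel 1, 0.67.

Which share of bond change goes with the lower barrier here?

In this pair the lower barrier in electronic energy at B3LYP-D3/TZVP in the gas phase goes with the smaller share of its change in bond order that C3-C9 has made at the transition state.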